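Which bonds change in the step `CC(=O)[N-:2]/[N+:4](C)=[N:6]/C.CO[C:8](C)=[CH2:9]>>CO[C@:8]1(C)[N:6](C)[N:4](C)[N:2](C(C)=O)[CH2:9]1`, and how high is its barrier?

Bonds N6-C8 and N2-C9 have to be made, while N6-N4 drops to a single bond and C8-C9 drops to a single bond; the two partners are `C/N=[N+](\C)[N-]C(C)=O` and `C=C(C)OC`. As drawn, from left to right, this step is a 1,3-dipolar cycloaddition of an azimine to an alkene.

The azimine is an open chain of three nitrogens, with N4 in the middle between N2 and N6. N2 carries the formal negative charge and an acetyl group. N4 carries the formal positive charge and a methyl group. N6 is formally neutral, carries a methyl group and is joined to N4 by the double bond. The alkene has two unlike ends. C8 bears a methoxy group and a methyl group, and C9 is a methylene end with two hydrogens. The end atoms of the nitrogen chain are the ones that react: N6 pairs with C8, the carbon that bears the two groups, and N2, the nitrogen with the acetyl group, pairs with C9. N4 forms no new bond. No hydrogen moves in this step and no group leaves, so the two molecules join into one. The transition state of the step is endo. Endo and exo go by the alkene's methyl group here, and not by its ether group. The product has a new saturated five-membered ring of three nitrogens and two carbons, both formal charges are gone, and C8 is drawn as a stereocentre.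

Both barriers are electronic energies in the gas phase, counted from the separated molecules, on geometries from B3LYP-D3(BJ)/def2-SVP. This step's barrier reads 20.2 kcal/mol at B3LYP/def2-SVP and 9.7 kcal/mol at B3LYP-D3(BJ)/def2-SVP, a move by -10.5 kcal/mol. Over 154 steps of the class, computed alike, that change has a median of -10.3 kcal/mol; its middle eight tenths run from -11.6 kcal/mol to -8.5 kcal/mol: this step lies inside that span. The barrier at B3LYP/def2-SVP with the class's median added came within 1.8 kcal/mol of the barrier at B3LYP-D3(BJ)/def2-SVP in eight of ten or more of these steps: allow for as much on a next step of the class. On this step itself 20.2 kcal/mol with the median added gives 9.9 kcal/mol, 0.2 kcal/mol from the 9.7 kcal/mol at B3LYP-D3(BJ)/def2-SVP: within that allowance. This step's barrier is better taken from ωB97M-V/def2-TZVP, which on the same geometries gives 18.3 kcal/mol.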